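The methoxymethyl member: `COC[C:1](=[CH2:3])[CH2:7][O:4][C:6](SC)=[S:5]>>COC[C:1]([CH2:3][S:5][C:6](SC)=[O:4])=[CH2:7]`. The cyclopropyl member: `CS[C:6]([O:4][CH2:7][C:1](C1CC1)=[CH2:3])=[S:5]>>CS[C:6](=[O:4])[S:5][CH2:3][C:1](C1CC1)=[CH2:7]`. Read from left to right, both reactions drawn here are of one class: each is a [3,3] rearrangement of an O-allylic thiono compound to the S-allylic thiolo compound, drawn as one step.

The same six atoms react in both reactions: C1, C3, C7, O4, C6 and S5. Each reactant contains a thiocarbonyl carbon, C6, which bears a methylthio group, a double bond to S5 and a single bond to O4. O4 is bonded to the methylene carbon C7, and C7 to C1. C1 is joined by a double bond to the terminal methylene carbon C3. In each reaction S5-C3 forms and O4-C7 breaks. In the same step C6-O4 rises to a double bond and S5-C6 drops to a single bond, while C7-C1 rises to a double bond and C1-C3 drops to a single bond. The one group that is changed stands on C1: a methoxymethyl group in the methoxymethyl member, a cyclopropyl group in the cyclopropyl member. C1 itself neither gains nor loses a bond, and it stands next to both C3, which gains one, and C7, which loses one. The methoxymethyl group is bonded to C1 through its methylene carbon, the cyclopropyl group through a ring carbon. In each product S5 links C6 to C3, and C7 is the terminal methylene carbon.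

Electronic energy and the gas phase apply to every barrier here; the two barriers have the same kind of zero: the reactant at its lowest located minimum; the energies at both levels rest on the geometries optimised at B3LYP-D3(BJ)/def2-SVP; two barriers that lie 1.0 kcal/mol or less apart count as too close to call. Each member's transition state is a boat; the chair paths are not compared here. At B3LYP/def2-SVP one finds a barrier of 26.9 kcal/mol for the methoxymethyl member and of 28.1 kcal/mol for the cyclopropyl member; between the two lies a gap of 1.2 kcal/mol, the methoxymethyl member being the lower. The methoxymethyl member's barrier stands at 26.7 kcal/mol and the cyclopropyl member's at 25.9 kcal/mol at B3LYP-D3(BJ)/def2-SVP; with 0.8 kcal/mol between the two, the barriers are too close to call. From B3LYP/def2-SVP to B3LYP-D3(BJ)/def2-SVP the methoxymethyl member's barrier moves by -0.2 kcal/mol and the cyclopropyl member's by -2.2 kcal/mol; the gap between the two, counted as the cyclopropyl member's barrier less the methoxymethyl member's, changes from +1.2 kcal/mol to -0.8 kcal/mol, by 2.0 kcal/mol. Among 143 counted pairs that 121 reactions of the class form, a single barrier moves by a median of 2.5 kcal/mol, the gap of a pair by a median of 0.8 kcal/mol, signs left aside; eight of ten gaps stay within 1.6 kcal/mol; of the 77 pairs whose gap is called at B3LYP/def2-SVP, the order at B3LYP-D3(BJ)/def2-SVP is the same in 55, the reverse in 3 and too close to call in 19; this pair is among those counted. Should a further pair of this class come up, carry the gap over from B3LYP/def2-SVP to B3LYP-D3(BJ)/def2-SVP unchanged and allow 1.6 kcal/mol, which covers eight cases of ten; the barriers themselves move at least twice as far: 2.5 kcal/mol in the median against 0.8 kcal/mol; how true either level is lies outside these numbers. With 2.0 kcal/mol, the move of this pair's gap lies beyond the allowance of 1.6 kcal/mol; the order of the two is called at B3LYP/def2-SVP and too close to call at B3LYP-D3(BJ)/def2-SVP.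

How often such an estimate holds was counted on some computed cases of the class; for further cases it may hold less often.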